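Take this step, `C[C:4](=O)[C:2]1(C2CCC2)[CH:7]=[CH:5][CH:3]=[CH:6]1>>C[C:4](=O)[C@H:7]1[C:2](C2CCC2)=[CH:6][CH:3]=[CH:5]1`: the bond C4-C7 has to form and the bond C4-C2 has to break. C4 is the carbonyl carbon of the acetyl group, and it starts on C2, the ring carbon that also carries the cyclobutyl group. C7 is a ring neighbour of C2 and carries a hydrogen. So the acetyl group moves to the neighbouring carbon of the five-membered ring, and the hydrogen stays on C7.

What happens to the double bonds of the ring? C2-C6 rises to a double bond, and C5-C3 rises to a double bond. C7-C5 drops to a single bond, and C3-C6 drops to a single bond. As drawn, from left to right, this step is a [1,5]-sigmatropic shift of an acyl group around a cyclopentadiene ring.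

What is open here? You want to know how high the saddle point lies, how the two ends of the step compare, and what each further level gives for this same saddle point. The saddle point and the minima on both sides were optimised at B3LYP-D3(BJ)/def2-SVP, and every other level you meet today is a single point on those geometries.

Now the ground rules for the numbers: the level is B3LYP-D3(BJ)/def2-SVP in the gas phase, the energies are given in electronic energy and a barrier is counted from the reactant at its lowest located minimum, unless something else is named. How high is the barrier at the level of the geometries? The calculation arrives at a barrier of 19.4 kcal/mol at B3LYP-D3(BJ)/def2-SVP in the gas phase, in electronic energy, above the reactant at its lowest located minimum. And the two ends of the step? Here you have a -2.8 kcal/mol reaction energy at B3LYP-D3(BJ)/def2-SVP in the gas phase, in electronic energy, between the reactant and the product, each at its lowest located minimum.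

Now keep the geometries and change the level. The first single point brings a barrier of 20.4 kcal/mol at M06-2X/6-31G(d)//B3LYP-D3(BJ)/def2-SVP in the gas phase, in electronic energy, above the reactant at its lowest located minimum. The same level closes the step with a -2.3 kcal/mol reaction energy at M06-2X/6-31G(d)//B3LYP-D3(BJ)/def2-SVP in the gas phase, in electronic energy, between the reactant and the product, each at its lowest located minimum. How far does that barrier stand from the one at the geometry's own level? From B3LYP-D3(BJ)/def2-SVP to M06-2X/6-31G(d)//B3LYP-D3(BJ)/def2-SVP the barrier, counted from the reactant at its lowest located minimum, moves by 1.0 kcal/mol: the two values count as about the same; both barriers are in electronic energy in the gas phase.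

Two single points remain, and they share a basis set. The first of them comes to a barrier of 22.0 kcal/mol at ωB97M-V/def2-TZVP//B3LYP-D3(BJ)/def2-SVP in the gas phase, in electronic energy, above the reactant at its lowest located minimum. For the ends of the step it has a -2.3 kcal/mol reaction energy at ωB97M-V/def2-TZVP//B3LYP-D3(BJ)/def2-SVP in the gas phase, in electronic energy, between the reactant and the product, each at its lowest located minimum. What is the shift this time? From B3LYP-D3(BJ)/def2-SVP to ωB97M-V/def2-TZVP//B3LYP-D3(BJ)/def2-SVP the barrier, counted from the reactant at its lowest located minimum, rises by 2.6 kcal/mol; both barriers are in electronic energy in the gas phase.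

The last single point stands at a barrier of 21.4 kcal/mol at ωB97X-D/def2-TZVP//B3LYP-D3(BJ)/def2-SVP in the gas phase, in electronic energy, above the reactant at its lowest located minimum. Its figure for the ends of the step is a -3.3 kcal/mol reaction energy at ωB97X-D/def2-TZVP//B3LYP-D3(BJ)/def2-SVP in the gas phase, in electronic energy, between the reactant and the product, each at its lowest located minimum. And its shift? From B3LYP-D3(BJ)/def2-SVP to ωB97X-D/def2-TZVP//B3LYP-D3(BJ)/def2-SVP the barrier, counted from the reactant at its lowest located minimum, rises by 2.0 kcal/mol; both barriers are in electronic energy in the gas phase.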